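Student: When somebody quotes "the barrier" of a step like this one, which number do they mean?

Tutor: Let us begin with the drawing: `c1cncc(/[N:1]=[CH:2]/[CH:7]=[CH:4]\[CH3:6])c1>>c1cncc([NH:1]/[CH:2]=[CH:7]\[CH:4]=[CH2:6])c1`. On the left, N1 carries the pyridine ring and is double-bonded to C2. C2 is joined to C7, C7 is double-bonded to C4, and C4 carries the methyl carbon C6, which holds H6. C2, C7 and C4 each bear one hydrogen of their own. The pyridine ring stands on N1 on both sides of the arrow and keeps all its bonds. Reading across the arrow, H6-N1 forms and H6-C6 breaks. C6-C4 rises to a double bond, C4-C7 drops to a single bond, C7-C2 rises to a double bond and C2-N1 drops to a single bond.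

The step drawn here, read from left to right, is a [1,5] sigmatropic shift of hydrogen from a methyl group, cis to the imine carbon and facing the lone pair of nitrogen, to the nitrogen of a 1-azadiene, giving a dienamine.

Your question now splits into several. How high does the saddle point lie? From which point is that height counted? How does the number move when the level of theory changes on the same geometries? And where does the step end?

For what comes next, unless the sentence names something else, read every energy as electronic energy at ωB97M-V/def2-TZVP on geometries from B3LYP-D3(BJ)/def2-SVP in the gas phase and every barrier as measured from the reactant at its lowest located minimum. On that footing, the calculation assigns the shift a barrier that comes to 31.2 kcal/mol in electronic energy above the reactant at its lowest located minimum at ωB97M-V/def2-TZVP//B3LYP-D3(BJ)/def2-SVP in the gas phase.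

Now the starting point of the count. A path also has a minimum at its reactant end, and that is a starting point of its own. The same saddle point then carries a barrier that comes to 29.4 kcal/mol in electronic energy above the minimum at the reactant end of the path at ωB97M-V/def2-TZVP//B3LYP-D3(BJ)/def2-SVP in the gas phase.

Next comes the level of theory, with the geometries left as they are. The barrier in electronic energy above the reactant at its lowest located minimum in the gas phase, always with the saddle point and the minima on both sides as optimised at B3LYP-D3(BJ)/def2-SVP, comes to 26.5 kcal/mol at B3LYP-D3(BJ)/def2-SVP, 32.2 kcal/mol at B3LYP/6-31G(d), 32.0 kcal/mol at M06-2X/6-31G(d), 28.0 kcal/mol at ωB97X-D/def2-SVP and 31.2 kcal/mol at ωB97M-V/def2-TZVP.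

How far does each level move the number from the one that gave the geometries? Taking them in turn, going from B3LYP-D3(BJ)/def2-SVP to B3LYP/6-31G(d)//B3LYP-D3(BJ)/def2-SVP, in electronic energy in the gas phase, raises the barrier, counted from the reactant at its lowest located minimum, by 5.7 kcal/mol. Likewise, going from B3LYP-D3(BJ)/def2-SVP to M06-2X/6-31G(d)//B3LYP-D3(BJ)/def2-SVP, in electronic energy in the gas phase, raises the barrier, counted from the reactant at its lowest located minimum, by 5.5 kcal/mol. Finally, going from B3LYP-D3(BJ)/def2-SVP to ωB97X-D/def2-SVP//B3LYP-D3(BJ)/def2-SVP, in electronic energy in the gas phase, raises the barrier, counted from the reactant at its lowest located minimum, by 1.5 kcal/mol.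

Where does the step lead? The shift has a reaction energy of 0.9 kcal/mol in electronic energy between the minima at the two ends of the path at B3LYP-D3(BJ)/def2-SVP in the gas phase. The calculation gives a reaction energy of 2.6 kcal/mol in electronic energy between the minima at the two ends of the path at ωB97M-V/def2-TZVP//B3LYP-D3(BJ)/def2-SVP in the gas phase.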